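Question: in the step `[CH:2]#[N+:3][NH-:1].CC(C)(C)OC(=O)[CH:9]=[CH2:5]>>CC(C)(C)OC(=O)[C@@H:9]1[NH:1][N:3]=[CH:2][CH2:5]1`, which bonds change between which atoms, and how far does the barrier depend on the way it is calculated?

As drawn, the tert-butyl ester group sits on C9 of `[CH2:5]=[CH:9]C(=O)OC(C)(C)C` through its carbonyl carbon, and C9 also bears one hydrogen, while its double-bond partner C5 is a methylene end with no other group. In `[CH:2]#[N+:3][NH-:1]` the atoms run C2, N3, N1: C2 bears one hydrogen and is joined to N3 by a triple bond, N3 carries the positive formal charge and no hydrogen, and N1 carries the negative formal charge and one hydrogen. No other substituent stands on this chain of three atoms.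

The step drawn here, read from left to right, is a 1,3-dipolar cycloaddition of a nitrile imine to an alkene.

Two bonds form, C2-C5 and N1-C9, so the carbon end of the chain meets the methylene end of the alkene, and the nitrogen end meets the carbon that holds the ester group. C5-C9 drops to a single bond. C2-N3 is drawn triple in the reactant and double in the product. The nitrogen-nitrogen link is drawn single on both sides. No bond of the ester group changes. In the calculation, the reacting atoms at the saddle point form a ring of five atoms, and the ester's carbonyl group is s-cis to the reacting C5-C9 double bond.

New in the product `CC(C)(C)OC(=O)[C@H:9]1[CH2:5][CH:2]=[N:3][NH:1]1` is a five-membered ring of C9, N1, N3, C2 and C5 that carries no formal charge: N1 bears one hydrogen, C2 one hydrogen, C5 two hydrogens, and C9 bears the ester group and one hydrogen as a stereocentre drawn in one configuration.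

On geometries from B3LYP-D3(BJ)/def2-SVP throughout: electronic energies in the gas phase, with barriers from the complex of the two partners. The two molecules first bind to a complex that lies 8.3 kcal/mol below them at B3LYP-D3(BJ)/def2-SVP; the saddle point lies above that complex and 0.8 kcal/mol below the separated molecules: hence the barriers here count from the complex. One caution: in a basis of this size each partner borrows the other's basis functions once the two are close, which lowers the complex and the transition state by a few kcal/mol against the separated molecules (basis-set superposition). Between B3LYP-D3(BJ)/def2-SVP and B3LYP-D3(BJ)/def2-TZVP this step's barrier moves by +0.7 kcal/mol: from 7.5 kcal/mol to 8.2 kcal/mol. Of its class 285 steps are computed alike: for them that move has a median of +0.7 kcal/mol, and eight of ten lie between +0.1 kcal/mol and +1.5 kcal/mol: this step lies inside that span. The barrier at B3LYP-D3(BJ)/def2-SVP with the class's median added came within 0.8 kcal/mol of the barrier at B3LYP-D3(BJ)/def2-TZVP in eight of ten or more of these steps: allow for as much on a next step of the class. On this step itself 7.5 kcal/mol with the median added gives 8.2 kcal/mol, 0.0 kcal/mol from the 8.2 kcal/mol at B3LYP-D3(BJ)/def2-TZVP: within that allowance; with nothing added the two barriers lie 0.7 kcal/mol apart; this step is one of the 285 steps counted.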